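Take nothing on trust, and start with what the drawing shows. The reaction as drawn is `Cc1cn[nH:9][c:8](=[O:4])c1.[OH2:6]>>Cc1cn[n:9][c:8]([OH:4])c1.[OH2:6]`. The left-hand molecule has a ring of six atoms, two of them adjacent nitrogens, and a methyl group stands on one ring carbon. N9 is one of those nitrogens and bears H9. Next to N9 stands C8, which carries O4 by a double bond, and one ring carbon separates C8 from the carbon with the methyl group. The other partner is a single water molecule, with H6 on O6. On the right-hand side the former H9 stands on O6, the former H6 stands on O4, and N9 carries no hydrogen. So H9 passes from N9 to O6, and H6 passes from O6 to O4. H9-N9 breaks and O6-H6 breaks, while H9-O6 forms and O4-H6 forms. C8-O4 drops to a single bond. As drawn, from left to right, this step is a tautomerisation by a 1,3-proton shift over one relay molecule.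

Distances and energies have to come from the calculation. For those, the level is B3LYP-D3(BJ)/ma-def2-SVP (with p functions on hydrogen) in a conductor-like polarizable continuum model of water and the energies are given in electronic energy, unless something else is named; a barrier is counted from the complex of the two partners; the geometries were optimised in that medium too. The bond orders are of Wiberg's kind, in the IAO basis. Look at H9 and H6 and the four bonds they share with N9, O6 and O4. 5% into the stretch of the path in which the bonds change, the electronic energy at B3LYP-D3(BJ)/ma-def2-SVP (with p functions on hydrogen) in a conductor-like polarizable continuum model of water stands at 1.8 kcal/mol above the complex of the two partners; H9-O6 is 1.76 Å long (bond order 0.10), O4-H6 is 1.68 Å long (0.13), H9-N9 is 1.03 Å long (0.78), O6-H6 is 0.99 Å long (0.74).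

How high does the energy stand at the top of this path? The climb comes out as a barrier of 18.2 kcal/mol above the complex of the two partners, in electronic energy at B3LYP-D3(BJ)/ma-def2-SVP (with p functions on hydrogen) in a conductor-like polarizable continuum model of water. Beside it stands a barrier of 19.2 kcal/mol above the complex of the two partners, in electronic energy at ωB97M-V/def2-TZVP//B3LYP-D3(BJ)/ma-def2-SVP (with p functions on hydrogen) in a conductor-like polarizable continuum model of water.

Now the same four bonds to H9 and H6 again. 55% into the stretch of the path in which the bonds change, the electronic energy at B3LYP-D3(BJ)/ma-def2-SVP (with p functions on hydrogen) in a conductor-like polarizable continuum model of water stands at 18.2 kcal/mol above the complex of the two partners; H9-O6 is 1.27 Å long (bond order 0.39), O4-H6 is 1.13 Å long (0.52), H9-N9 is 1.24 Å long (0.50), O6-H6 is 1.33 Å long (0.36). At 55% of that stretch the path is not yet at its end: the energy there lies 9.5 kcal/mol above the minimum at the product end of the path. The calculation gives an 8.7 kcal/mol reaction energy between the minima at the two ends of the path, in electronic energy at B3LYP-D3(BJ)/ma-def2-SVP (with p functions on hydrogen) in a conductor-like polarizable continuum model of water.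

Where does the transition state lie? Judged by how far the bond changes have come at the transition state, 56% on average (under 40% early, over 60% late), the transition state is central; the per cent of the stretch says where it lies on the way, which is another measure. Which has come further there, O6-H6 or H9-N9? At the transition state, O6-H6 is further along than H9-N9. And O6-H6 against H9-O6, the two bonds on O6? At the transition state, O6-H6 is further along than H9-O6. The path runs in one stage. Do O4-H6 and O6-H6 change together, or one after the other? Along the path O4-H6 and O6-H6 change together.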